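`CO[C:5]([O:1][CH2:2][C:6](Cl)=[CH2:3])=[S:4]`

Note to self: S4-C3 has to be made and O1-C2 has to be broken in `CO[C:5]([O:1][CH2:2][C:6](Cl)=[CH2:3])=[S:4]>>CO[C:5](=[O:1])[S:4][CH2:3][C:6](Cl)=[CH2:2]`. The step drawn here, read from left to right, is a [3,3] rearrangement of an O-allylic thiono compound to the S-allylic thiolo compound, drawn as one step. Left side, the thiono compound: C5 has a methoxy group, a single bond to O1 and a double bond to S4. O1 carries a three-carbon chain through its methylene carbon C2. C2 is joined to C6, and C6 bears the chlorine and a double bond to the methylene end C3. Right side, the thiolo compound: C5 has the same methoxy group, but a double bond to O1 and a single bond to S4. S4 carries the three-carbon chain through the methylene carbon C3. C3 is joined to C6, and C6 bears the chlorine and a double bond to the methylene end C2. Electronic energies in the gas phase are used throughout; each reaction energy is taken between the reactant and the product, each at its lowest located minimum; one set of geometries, optimised at B3LYP-D3(BJ)/def2-SVP, serves both levels. At B3LYP-D3(BJ)/def2-SVP this step's reaction energy is -14.8 kcal/mol; at ωB97M-V/def2-TZVP it is -16.4 kcal/mol; that is a shift of -1.6 kcal/mol. Over 344 counted steps of this class, the median shift is -1.3 kcal/mol, with eight of ten between -1.9 kcal/mol and -0.8 kcal/mol; this step is among those counted and lies inside that span. On a further step of the class, its reaction energy at B3LYP-D3(BJ)/def2-SVP less 1.3 kcal/mol stands for the one at ωB97M-V/def2-TZVP, usually to within 0.6 kcal/mol, that span's farthest reach from its median; what the margin covers is the shift's spread among the counted steps, not the error of either level. Applied to this step, the rule turns -14.8 kcal/mol into -16.1 kcal/mol (less 1.3 kcal/mol), against -16.4 kcal/mol at ωB97M-V/def2-TZVP; 0.3 kcal/mol apart, inside the margin.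

How often such an estimate holds was counted on some computed cases of the class; for further cases it may hold less often.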